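Which bonds have to be made and broken in `CC/[CH:4]=[CH:3]/[CH:5]=[CH:7]/CCC[CH:9]=[CH2:2]>>CC[C@@H:4]1[CH2:2][C@@H:9]2CCC[C@@H:7]2[CH:5]=[CH:3]1`? Two bonds form, C7-C9 and C4-C2, and no bond breaks outright. C5-C3 rises to a double bond, while C7-C5, C3-C4 and C9-C2 drop to single bonds. The step drawn here, read from left to right, is an intramolecular Diels-Alder reaction.

Now count the rings in the product, as you can from the drawing alone. C4, C2, C9, C7, C5 and C3 make a six-membered ring. Three methylene groups link C7 to C9, so a five-membered ring shares that bond with it. The ethyl group stands on C4. And the saddle point? Its ring fusion is cis.

You should know where the structures come from. The saddle point and the minima on both sides were optimised at B3LYP-D3(BJ)/def2-SVP, and every other level you meet today is a single point on those geometries. That leaves two open questions for you. How high is the barrier at each level? And how far does the number differ from level to level?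

Start with the level of the geometries. Here the level is B3LYP-D3(BJ)/def2-SVP in the gas phase, energies are told in electronic energy and a barrier is measured from the reactant at its lowest located minimum, save where something else is named. The calculation gives a 22.7 kcal/mol barrier in electronic energy above the reactant at its lowest located minimum at B3LYP-D3(BJ)/def2-SVP in the gas phase. For the whole step it arrives at a reaction energy that comes to -32.5 kcal/mol in electronic energy between the reactant and the product, each at its lowest located minimum at B3LYP-D3(BJ)/def2-SVP in the gas phase.

What comes with a second basis set on the same functional? On those geometries you get a 22.5 kcal/mol barrier in electronic energy above the reactant at its lowest located minimum at B3LYP-D3(BJ)/6-31G(d)//B3LYP-D3(BJ)/def2-SVP in the gas phase. For the whole step you now have a reaction energy that comes to -32.6 kcal/mol in electronic energy between the reactant and the product, each at its lowest located minimum at B3LYP-D3(BJ)/6-31G(d)//B3LYP-D3(BJ)/def2-SVP in the gas phase. In electronic energy in the gas phase, the change from B3LYP-D3(BJ)/def2-SVP to B3LYP-D3(BJ)/6-31G(d)//B3LYP-D3(BJ)/def2-SVP moves the barrier, counted from the reactant at its lowest located minimum, by 0.2 kcal/mol: the two values count as about the same.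

Now change functional and basis set at once. What do you get? Next comes a 22.4 kcal/mol barrier in electronic energy above the reactant at its lowest located minimum at PBE0-D3(BJ)/def2-TZVP//B3LYP-D3(BJ)/def2-SVP in the gas phase. Beside it stands a reaction energy that comes to -38.1 kcal/mol in electronic energy between the reactant and the product, each at its lowest located minimum at PBE0-D3(BJ)/def2-TZVP//B3LYP-D3(BJ)/def2-SVP in the gas phase. In electronic energy in the gas phase, the change from B3LYP-D3(BJ)/def2-SVP to PBE0-D3(BJ)/def2-TZVP//B3LYP-D3(BJ)/def2-SVP moves the barrier, counted from the reactant at its lowest located minimum, by 0.3 kcal/mol: the two values count as about the same.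

That leaves a third functional, which you see with two basis sets. Take the one with diffuse functions in its name first. Here you find a 28.0 kcal/mol barrier in electronic energy above the reactant at its lowest located minimum at ωB97X-D/6-311+G(d,p)//B3LYP-D3(BJ)/def2-SVP in the gas phase. The step as a whole shows a reaction energy that comes to -36.8 kcal/mol in electronic energy between the reactant and the product, each at its lowest located minimum at ωB97X-D/6-311+G(d,p)//B3LYP-D3(BJ)/def2-SVP in the gas phase. In electronic energy in the gas phase, the change from B3LYP-D3(BJ)/def2-SVP to ωB97X-D/6-311+G(d,p)//B3LYP-D3(BJ)/def2-SVP raises the barrier, counted from the reactant at its lowest located minimum, by 5.3 kcal/mol.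

And the remaining basis set? On the same geometries you find a 29.0 kcal/mol barrier in electronic energy above the reactant at its lowest located minimum at ωB97X-D/def2-TZVP//B3LYP-D3(BJ)/def2-SVP in the gas phase. Alongside it you have a reaction energy that comes to -35.5 kcal/mol in electronic energy between the reactant and the product, each at its lowest located minimum at ωB97X-D/def2-TZVP//B3LYP-D3(BJ)/def2-SVP in the gas phase. In electronic energy in the gas phase, the change from B3LYP-D3(BJ)/def2-SVP to ωB97X-D/def2-TZVP//B3LYP-D3(BJ)/def2-SVP raises the barrier, counted from the reactant at its lowest located minimum, by 6.3 kcal/mol.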